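Only the structures, the bonds that change, the level, the medium and the question lay before the forecaster; no energy, length, bond order or charge of the calculation reached it. The step is drawn as `CCC[C:1](=[O:3])[CH2:2][SiH:9](C)C>>CCC[C:1]([O:3][SiH:9](C)C)=[CH2:2]`. As drawn, from left to right, this step is a 1,3-shift of a silyl group from carbon to oxygen. In the reactant, Si9 carries two methyl groups and a hydrogen and is bonded to the methylene carbon C2. C2 is joined to C1, which carries a propyl chain and is doubly bonded to O3. In the product, silicon sits on O3, and C2 has become a methylene end doubly bonded to C1. Si9-O3 forms and Si9-C2 breaks. C2-C1 rises to a double bond, and C1-O3 drops to a single bond.

The forecaster pictured silicon briefly bonded to both C2 and O3 in a cyclic arrangement, with its two methyl groups and its hydrogen as spectators. The forecaster reasoned that silicon could accommodate two partial bonds at once, so both bonds should be stretched and neither should be broken outright. It expected Si9-C2 to be elongated beyond its normal value. It expected Si9-O3 to stay somewhat longer than a normal silicon-oxygen bond. The forecaster thought the barrier would depend on the cost of that cyclic arrangement and on the need to break Si9-C2 with Si9-O3 only partly made. It guessed a figure for the barrier from these two demands. The forecaster judged that even partial bonding at silicon and a partly complete reorganisation of the carbonyl group should place the transition state in the middle of the path. It concluded that the transition state should be central.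

The calculated path comes next. The optimised saddle point has a single imaginary frequency of 427i cm-1, and the path has a single stage. In the motion across that saddle point, Si9-C2 makes up 70% of the stretching of the two forming and breaking bonds in the imaginary mode, and Si9-O3 makes up 30% of the stretching of the two forming and breaking bonds in the imaginary mode.

The bond to carbon comes up for inspection now. The reactant has an Si9-C2 distance of 1.91 Å at the reactant end of the path, and the saddle point has an Si9-C2 distance of 2.29 Å at the transition state. The forecast of 2.25 Å for Si9-C2 is 0.04 Å shorter than the calculated value and counts as a hit. On the oxygen side, the product has an Si9-O3 distance of 1.69 Å at the product end of the path, and the saddle point has an Si9-O3 distance of 1.96 Å at the transition state. The forecast of 2.05 Å for Si9-O3 is 0.09 Å longer than the calculated value and counts as a hit.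

The electronic picture of the same structure needs its convention. The charges are IAO charges and the bond orders are of Wiberg's kind, in the IAO basis, at B3LYP-D3(BJ)/def2-SVP. Silicon passes from a charge of 0.97 e on Si9 at the reactant end of the path to a charge of 1.06 e on Si9 at the transition state. O3 runs from a charge of -0.43 e on O3 at the reactant end of the path to a charge of -0.51 e on O3 at the transition state. C2 moves from a charge of -0.57 e on C2 at the reactant end of the path to a charge of -0.53 e on C2 at the transition state.

At silicon, the saddle point holds Si9-O3 with a bond order of 0.42 and Si9-C2 with a bond order of 0.38. Along the carbon-carbon-oxygen unit it holds C2-C1 with a bond order of 1.38 and C1-O3 with a bond order of 1.36. Si9-O3 has covered 54% of the way to its product bond order, and Si9-C2 has covered 55% of the way to its product bond order. The two forming and breaking bonds have made 55% of their change in bond order on average, with a synchronicity of 1.00 at the transition state. As for the place of the saddle point on the path, the blind forecast that the transition state would be central holds: the saddle point is central.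

The energies remain. The level is ωB97M-V/def2-TZVP//B3LYP-D3(BJ)/def2-SVP in the gas phase and the energies are given in electronic energy, unless something else is named; a barrier is counted from the minimum at the reactant end of the path. The overall step carries a -8.8 kcal/mol reaction energy in electronic energy between the minima at the two ends of the path at ωB97M-V/def2-TZVP//B3LYP-D3(BJ)/def2-SVP in the gas phase. The climb comes out as a barrier of 30.7 kcal/mol in electronic energy above the minimum at the reactant end of the path at ωB97M-V/def2-TZVP//B3LYP-D3(BJ)/def2-SVP in the gas phase. The blind forecast of 32.0 kcal/mol for the barrier in electronic energy above the minimum at the reactant end of the path at ωB97M-V/def2-TZVP//B3LYP-D3(BJ)/def2-SVP in the gas phase lies 1.3 kcal/mol over the calculated value and counts as a hit.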